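The question is what barriers the two possible shifts of the ester group in `COC(=O)[C@@]1(C)C=CC(c2ccc(Cl)cc2)=C1` have, and how the two paths compare.

The answer starts from the drawing, `CO[C:3](=O)[C@@:2]1(C)[CH:6]=[CH:5][C:4](c2ccc(Cl)cc2)=[CH:9]1`. Its ring has five carbons. C2 is the quaternary ring carbon: it carries a methyl group and the ester group, whose carbonyl carbon is C3. The ring neighbours of C2 are C6 and C9, and each of them carries one hydrogen. C6 is double-bonded to C5, which also carries a hydrogen. C9 is double-bonded to C4, and C4 bears the chlorophenyl group. C9 therefore stands next to the aryl-bearing carbon, and C6 stands one carbon away from it.

The fork lies in which neighbour of C2 receives C3. The shift to the remote carbon is drawn as `CO[C:3](=O)[C@@:2]1(C)[CH:6]=[CH:5][C:4](c2ccc(Cl)cc2)=[CH:9]1>>CO[C:3](=O)[C@@H:6]1[C:2](C)=[CH:9][C:4](c2ccc(Cl)cc2)=[CH:5]1`. On this path C3-C6 forms and C3-C2 breaks, C2-C9 and C5-C4 rise to double bonds, and C6-C5 and C4-C9 drop to single bonds. The rival path, the shift towards the group, is drawn as `CO[C:3](=O)[C@:2]1(C)[CH:6]=[CH:5][C:4](c2ccc(Cl)cc2)=[CH:9]1>>CO[C:3](=O)[C@@H:9]1[C:2](C)=[CH:6][CH:5]=[C:4]1c1ccc(Cl)cc1`. Here C3-C9 forms and C3-C2 breaks, C2-C6 and C4-C5 rise to double bonds, and C9-C4 and C5-C6 drop to single bonds. The reactants drawn for the two paths are mirror images, but either enantiomer can take either path.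

From the structures alone, the forecaster reasoned that the ring carbons would act as a delocalised fragment bridged by the migrating carbon. It reasoned that charge or unpaired density would gather on the departing carbon, the receiving carbon and the carbon midway between them. For a shift to C6 that middle carbon would be C4, and the chlorophenyl group should help there by conjugation. For a shift to C9 the aryl-bearing carbon would sit at a node, and the group could give no such help. Migration to C9 should also bring the ester group up against the twisted chlorophenyl ring on C4. Migration to C6 would keep the ester group one carbon away from that ring. The forecaster expected that the shift to the remote carbon would have the lower barrier, and it guessed a size for the gap between the two paths.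

Barriers are counted from the reactant at its lowest located minimum; unless something else is named they are given in electronic energy, in the gas phase, at ωB97M-V/def2-TZVP//B3LYP-D3(BJ)/def2-SVP. On the order of the two barriers, the blind forecast that the shift to the remote carbon path would have the lower barrier does not hold: the barrier in electronic energy above the reactant at its lowest located minimum at ωB97M-V/def2-TZVP//B3LYP-D3(BJ)/def2-SVP in the gas phase on the shift to the remote carbon path, 30.8 kcal/mol, is higher than that on the shift towards the group path, 29.6 kcal/mol. The blind forecast of 2.0 kcal/mol for the gap by which the shift to the remote carbon path would lie below the other, both barriers taken in electronic energy above the reactant at its lowest located minimum at ωB97M-V/def2-TZVP//B3LYP-D3(BJ)/def2-SVP in the gas phase, came out 3.2 kcal/mol too large.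

Next come the two saddle points, taken one at a time. Take the migration onto C6. C3-C6 at the transition state of the shift to the remote carbon path, 1.90 Å, and C3-C2, 1.91 Å, are about the same. Now take the migration onto C9. C3-C9 at the transition state of the shift towards the group path, 1.87 Å, and C3-C2, 1.87 Å, are about the same. As for the place of these structures on the path, the transition state is central in both paths.

With both structures in view, the energies can be set side by side. On the computed barriers, the shift towards the group path is favoured over the shift to the remote carbon path, of the paths computed. In numbers, the barrier in electronic energy above the reactant at its lowest located minimum at ωB97M-V/def2-TZVP//B3LYP-D3(BJ)/def2-SVP in the gas phase of the shift towards the group path lies 1.2 kcal/mol below that of the shift to the remote carbon path.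

What sets the two saddle points apart? The bond that both paths break is the place to look. There, C3-C2 at the transition state of the shift to the remote carbon path, 1.91 Å, is longer than that bond at the transition state of the shift towards the group path, 1.87 Å. By bond order is meant the Wiberg bond order in the IAO basis, at B3LYP-D3(BJ)/def2-SVP. On how far the changing bonds have come, the mean share of their change in bond order that the two forming and breaking bonds have made at the transition state of the shift to the remote carbon path, 49%, and that at the transition state of the shift towards the group path, 49%, are about the same. Their balance is a separate question: the synchronicity at the transition state of the shift towards the group path, 0.95, is larger than that at the transition state of the shift to the remote carbon path, 0.89.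

The two products can be compared as well. The reaction energy in electronic energy between the separate, relaxed molecules of the two sides at ωB97M-V/def2-TZVP//B3LYP-D3(BJ)/def2-SVP in the gas phase on the shift towards the group path, -4.6 kcal/mol, is lower than that on the shift to the remote carbon path, -3.3 kcal/mol. Finally, the barrier in electronic energy above the reactant at its lowest located minimum at B3LYP-D3(BJ)/def2-SVP in the gas phase on the shift to the remote carbon path, 28.4 kcal/mol, is higher than that on the shift towards the group path, 26.8 kcal/mol.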